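`C/C(N)=C(\C)[CH:4](C)[OH:5]`

Could you walk me through this step, in which an alcohol gives off a hydrogen molecule, and tell me what to allow for the barrier of a next step of its kind?

Start with the bonds: H5-H4 has to form, while C4-H4 and O5-H5 have to break, in `C/C(N)=C(\C)[CH:4](C)[OH:5]>>C/C(N)=C(\C)[C:4](C)=[O:5].[H][H]`. This step is classed by the bonds that change in it: a hydrogen-hydrogen bond forms, a carbon-hydrogen bond breaks, a hydrogen-oxygen bond breaks and a carbon-oxygen single bond becomes a double bond; the other members are steps that start from one molecule, taken from two public data sets and computed anew, that share this pattern. For the class it counts which bonds change and which of them share an atom, nothing else in the molecule; no member has more than 9 non-hydrogen atoms.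

The reactant, `C/C(N)=C(\C)[CH:4](C)[OH:5]`, is an open-chain alcohol with eight non-hydrogen atoms. C4 is its carbinol carbon: it carries O5, H4, a methyl group and one carbon of a carbon-carbon double bond. O5 carries H5, the hydroxyl hydrogen. That alkene carbon also carries a methyl group, and its partner across the double bond carries a methyl group and an amino group. The two hydrogens that must meet stand on neighbouring atoms, and at the saddle point the reacting atoms form a ring of four atoms: C4, H4, H5 and O5. What is new in the products is C4-O5, which rises to a double bond: in `C[C:4](=[O:5])/C(C)=C(/C)N`, a ketone, C4 now bears O5, the methyl group and the alkene carbon, and O5 bears no hydrogen. The other product, `[H][H]`, is the hydrogen molecule made of H4 and H5.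

Counted from the minimum at the reactant end of the path: electronic energies, gas phase, geometries from B3LYP-D3(BJ)/def2-SVP throughout. From M06-2X/def2-TZVP to ωB97M-V/def2-TZVP this step's barrier goes from 78.3 kcal/mol to 75.6 kcal/mol: by -2.7 kcal/mol. The 106 steps of its class computed alike show -1.8 kcal/mol in the median for that change, eight of ten between -2.7 kcal/mol and -1.4 kcal/mol: this step lies at the lower edge of that span. For a next step of this class computed alike, add the class's median to its barrier at M06-2X/def2-TZVP and allow 0.9 kcal/mol either way for the barrier at ωB97M-V/def2-TZVP: in the class itself that held for eight of ten or more of the steps. This step's own barriers, 78.3 kcal/mol at M06-2X/def2-TZVP and 75.6 kcal/mol at ωB97M-V/def2-TZVP, differ by 2.7 kcal/mol; adding the median gives 76.5 kcal/mol and leaves 0.9 kcal/mol: within the allowance. This step belongs to the 106 steps counted.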